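`[H]/[N:9]=[CH:4]/C(=C)O[C:2](=C)[CH:1]=O`

C1 is an aldehyde carbon sitting on C2, C2 also carries a methylene end and the ether oxygen, and C4 is the carbon of an imine whose nitrogen, N9, bears one hydrogen: `[H]/[N:9]=[CH:4]/C(=C)O[C:2](=C)[CH:1]=O>>C=C1O[C:2](=C)[CH:4]1[NH:9][CH:1]=O`. A carbon-carbon bond forms, a carbon-nitrogen bond forms, a carbon-carbon bond breaks and a carbon-nitrogen double bond becomes a single bond: this step and the other members of its class, steps that start from one molecule, taken from a public data set and computed anew, share this pattern of bonds. Of a structure only the changing bonds, and which of them have an atom in common, decide on membership; 10 non-hydrogen atoms is the largest member's size.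

The reactant is a single open chain. The ether oxygen joins C2 to an unlabelled carbon, and that carbon bears a methylene end of its own and carries C4. C4 has one hydrogen and its double bond to N9, while C1 has one hydrogen and its double bond to oxygen. C2-C4 forms, joining the imine carbon to the carbon that holds the aldehyde group. C2-C1 breaks, which takes the formyl carbon off C2, and C1-N9 forms, which puts that carbon on the nitrogen. C4-N9 drops to a single bond. At the saddle point, C1, C2, C4 and N9 make up a ring of four atoms. What is new in the product is a four-membered ring of the ether oxygen, C2, C4 and the unlabelled carbon. C4 now bears one hydrogen and N9, and N9 bears one hydrogen and the formyl carbon C1, which makes it a formamide.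

The geometries come from B3LYP-D3(BJ)/def2-SVP; the barriers, electronic energies in the gas phase, count from the minimum at the reactant end of the path. This step's barrier reads 66.8 kcal/mol at M06-2X/def2-TZVP and 65.8 kcal/mol at ωB97M-V/def2-TZVP, a move by -1.0 kcal/mol. In its class, 101 steps computed alike, the same change comes to +0.7 kcal/mol in the median and to between -1.2 kcal/mol and +2.2 kcal/mol in eight of ten: this step lies inside that span. The class's median move, +0.7 kcal/mol, is smaller than the allowance, so it is the allowance that counts; for a next step computed alike expect the barrier at ωB97M-V/def2-TZVP within 1.9 kcal/mol of its barrier at M06-2X/def2-TZVP plus the class's median: of the steps counted, eight of ten or more bear that out. Taken as it is, this step's barrier at M06-2X/def2-TZVP misses the one at ωB97M-V/def2-TZVP by 1.0 kcal/mol; the sum with the median, 67.5 kcal/mol, is 1.7 kcal/mol off, within the allowance; for this one step adding the median widens the miss. The 101 steps counted include this step.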